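What do we mean by "the barrier" of this step, and how high is it?

Start with the drawing: `Br/[CH:9]=[CH:3]/[CH:4]=[CH2:6].N#C[C:7](C#N)=[CH2:5]>>N#C[C:7]1(C#N)[CH2:6][CH:4]=[CH:3][C@H:9](Br)[CH2:5]1`. C9 carries the bromine and sits at one end of a chain that runs through C3 and C4 to the bare methylene end C6. In the other molecule, C7 carries two cyano groups, and its neighbour C5 is a bare methylene end. Two bonds form, C6-C7 and C9-C5. C4-C3 rises to a double bond, while C6-C4, C3-C9 and C7-C5 each drop to a single bond. The product holds a ring of six carbons.

The step drawn here, read from left to right, is a Diels-Alder reaction.

In the transition state the reacting atoms form a ring of six atoms.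

From the structures, the forecaster reasoned that the two cyano groups on C7 would shrink the frontier-orbital gap. That smaller gap should bring the barrier down relative to an unactivated pair. The forecaster thought that the bromine should push it slightly up relative to butadiene itself. The forecaster expected energy to be released, since two pi bonds give way to two sigma bonds. It assumed that the quaternary carbon with its two cyano groups would cost some of that energy.

Before any energy, we need one convention: unless the sentence names something else, read every energy as electronic energy at ωB97M-V/def2-TZVP on geometries from B3LYP-D3(BJ)/def2-SVP in the gas phase and every barrier as measured from the separated molecules. On that footing the step has a barrier that comes to 15.6 kcal/mol in electronic energy above the separated molecules at ωB97M-V/def2-TZVP//B3LYP-D3(BJ)/def2-SVP in the gas phase.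

The blind forecast of 14.0 kcal/mol for the barrier in electronic energy above the separated molecules at ωB97M-V/def2-TZVP//B3LYP-D3(BJ)/def2-SVP in the gas phase lies 1.6 kcal/mol under the calculated value and counts as a hit.

Now to your question. One saddle point can carry several correct numbers, so let us take them one kind of energy at a time.

Zero-point energy is the vibrational energy a molecule keeps even in its lowest vibrational state. With it counted, the step shows a barrier that comes to 17.2 kcal/mol in electronic energy with zero-point energy above the separated molecules at ωB97M-V/def2-TZVP//B3LYP-D3(BJ)/def2-SVP in the gas phase. Enthalpy is the next kind, and it brings a barrier that comes to 16.5 kcal/mol in enthalpy above the separated molecules at ωB97M-V/def2-TZVP//B3LYP-D3(BJ)/def2-SVP in the gas phase. Free energy comes after that, with a barrier that comes to 29.9 kcal/mol in free energy (harmonic, 1 atm) above the separated molecules at ωB97M-V/def2-TZVP//B3LYP-D3(BJ)/def2-SVP in the gas phase. A different treatment of the low modes brings a barrier that comes to 30.5 kcal/mol in free energy (low modes after Grimme, 1 atm) above the separated molecules at ωB97M-V/def2-TZVP//B3LYP-D3(BJ)/def2-SVP in the gas phase. The standard state is one more choice. With the harmonic treatment, the step has a barrier that comes to 28.0 kcal/mol in free energy (harmonic, 1 M) above the separated molecules at ωB97M-V/def2-TZVP//B3LYP-D3(BJ)/def2-SVP in the gas phase. With the low modes after Grimme, it has a barrier that comes to 28.6 kcal/mol in free energy (low modes after Grimme, 1 M) above the separated molecules at ωB97M-V/def2-TZVP//B3LYP-D3(BJ)/def2-SVP in the gas phase.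

Next, keep the structures and change the method. Level after level on the same structures (the saddle point and the minima on both sides, from B3LYP-D3(BJ)/def2-SVP), the barrier in electronic energy above the separated molecules in the gas phase reads 9.3 kcal/mol at B3LYP-D3(BJ)/def2-SVP, 12.3 kcal/mol at B3LYP-D3(BJ)/def2-TZVP, 13.4 kcal/mol at ωB97X-D/def2-SVP and 15.6 kcal/mol at ωB97M-V/def2-TZVP. Take these one at a time. In electronic energy in the gas phase, the change from B3LYP-D3(BJ)/def2-SVP to B3LYP-D3(BJ)/def2-TZVP//B3LYP-D3(BJ)/def2-SVP raises the barrier, counted from the separated molecules, by 3.0 kcal/mol. Likewise, in electronic energy in the gas phase, the change from B3LYP-D3(BJ)/def2-SVP to ωB97X-D/def2-SVP//B3LYP-D3(BJ)/def2-SVP raises the barrier, counted from the separated molecules, by 4.1 kcal/mol.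

The solvent models come at the end of this tour. The barrier, counted from the separated molecules, falls by 1.2 kcal/mol on the way from the gas phase into a conductor-like polarizable continuum model of acetonitrile, at B3LYP-D3(BJ)/def2-SVP, in electronic energy. The barrier, counted from the separated molecules, falls by 1.8 kcal/mol on the way from the gas phase into the SMD (solvation model based on density) continuum model of acetonitrile, at B3LYP-D3(BJ)/def2-SVP, in electronic energy. The barrier, counted from the separated molecules, moves by 0.7 kcal/mol on the way from the gas phase into a conductor-like polarizable continuum model of toluene, at B3LYP-D3(BJ)/def2-SVP, in electronic energy: the two values count as about the same. The barrier, counted from the separated molecules, moves by 0.5 kcal/mol on the way from the gas phase into the SMD (solvation model based on density) continuum model of toluene, at B3LYP-D3(BJ)/def2-SVP, in electronic energy: the two values count as about the same.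

Finally, look at where the step leads. The path has a -32.7 kcal/mol reaction energy in electronic energy between the minima at the two ends of the path at B3LYP-D3(BJ)/def2-SVP in the gas phase. It also has a -37.8 kcal/mol reaction energy in electronic energy between the minima at the two ends of the path at ωB97M-V/def2-TZVP//B3LYP-D3(BJ)/def2-SVP in the gas phase. The step shows a -47.3 kcal/mol reaction energy in electronic energy between the separate, relaxed molecules of the two sides at ωB97M-V/def2-TZVP//B3LYP-D3(BJ)/def2-SVP in the gas phase.

The blind forecast of -38.0 kcal/mol for the reaction energy in electronic energy between the separate, relaxed molecules of the two sides at ωB97M-V/def2-TZVP//B3LYP-D3(BJ)/def2-SVP in the gas phase lies 9.3 kcal/mol over the calculated value.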